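The structures in `[CH:2]#[N+:5][NH-:8].C/[CH:6]=[CH:7]/C1CCCC1>>C[C@H:6]1[NH:8][N:5]=[CH:2][C@@H:7]1C1CCCC1` show what sits at the reacting atoms. In the three-atom chain C2, N5, N8, the carbon C2 and the nitrogen N8 each bear one hydrogen, with the formal positive charge on N5 and the formal negative charge on N8. On the other partner, C6 bears a methyl group and C7 a cyclopentyl group, and these two groups stand trans across the double bond C7-C6. The new bonds are C2-C7 and N8-C6, which close a ring of five atoms in the product.

The step drawn here, read from left to right, is a 1,3-dipolar cycloaddition of a nitrile imine to an alkene.

From these structures the forecaster reasoned that the alkene lacked an activating electron-withdrawing group, so that the barrier should stand above that of an activated partner. It also expected the cyclopentyl group on C7 to raise the barrier somewhat against a terminal alkene. For the energy balance, the forecaster argued that the dipole was a high-energy species. Exchanging a carbon-carbon pi bond and one pi bond of the dipole for two sigma bonds should therefore release a large amount of energy.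

The question of height needs a convention: energies are given in electronic energy at ωB97M-V/def2-TZVP//B3LYP-D3(BJ)/def2-SVP in the gas phase and a barrier is counted from the separated molecules, unless something else is named. The calculation finds a barrier that comes to 10.2 kcal/mol in electronic energy above the separated molecules at ωB97M-V/def2-TZVP//B3LYP-D3(BJ)/def2-SVP in the gas phase. The blind forecast of 13.0 kcal/mol for the barrier in electronic energy above the separated molecules at ωB97M-V/def2-TZVP//B3LYP-D3(BJ)/def2-SVP in the gas phase came out 2.8 kcal/mol too high.

The same saddle point carries other numbers, according to the kind of energy. First on the ladder comes a barrier that comes to 11.8 kcal/mol in electronic energy with zero-point energy above the separated molecules at ωB97M-V/def2-TZVP//B3LYP-D3(BJ)/def2-SVP in the gas phase. Next stands a barrier that comes to 11.0 kcal/mol in enthalpy above the separated molecules at ωB97M-V/def2-TZVP//B3LYP-D3(BJ)/def2-SVP in the gas phase.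

The free energy of activation is the free-energy difference between the transition state and the starting point, the quantity that enters rate theory. The next rung is a barrier that comes to 25.0 kcal/mol in free energy (harmonic, 1 atm) above the separated molecules at ωB97M-V/def2-TZVP//B3LYP-D3(BJ)/def2-SVP in the gas phase. The treatment of the low modes brings a barrier that comes to 24.6 kcal/mol in free energy (low modes after Grimme, 1 atm) above the separated molecules at ωB97M-V/def2-TZVP//B3LYP-D3(BJ)/def2-SVP in the gas phase. A different standard state brings a barrier that comes to 23.1 kcal/mol in free energy (harmonic, 1 M) above the separated molecules at ωB97M-V/def2-TZVP//B3LYP-D3(BJ)/def2-SVP in the gas phase. Both refinements at once give a barrier that comes to 22.7 kcal/mol in free energy (low modes after Grimme, 1 M) above the separated molecules at ωB97M-V/def2-TZVP//B3LYP-D3(BJ)/def2-SVP in the gas phase.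

The separated molecules are one possible starting point for the count. The partners also form a complex at the reactant end of the path, and this minimum is a starting point of its own. From there the calculation has a barrier that comes to 12.9 kcal/mol in electronic energy above the complex of the two partners at ωB97M-V/def2-TZVP//B3LYP-D3(BJ)/def2-SVP in the gas phase. The counterpart on the free-energy scale is a barrier that comes to 16.8 kcal/mol in free energy (harmonic, 1 atm) above the complex of the two partners at ωB97M-V/def2-TZVP//B3LYP-D3(BJ)/def2-SVP in the gas phase. Counted from the complex of the two partners the barrier in electronic energy at B3LYP-D3(BJ)/def2-SVP in the gas phase is 4.4 kcal/mol higher than counted from the separated molecules. One caution: in a basis of this size each partner borrows the other's basis functions once the two are close, which lowers the complex and the transition state by a few kcal/mol against the separated molecules (basis-set superposition).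

The path then runs on to the product. The step shows a reaction energy that comes to -65.1 kcal/mol in electronic energy between the minima at the two ends of the path at ωB97M-V/def2-TZVP//B3LYP-D3(BJ)/def2-SVP in the gas phase. The two sides show a reaction energy that comes to -67.9 kcal/mol in electronic energy between the separate, relaxed molecules of the two sides at ωB97M-V/def2-TZVP//B3LYP-D3(BJ)/def2-SVP in the gas phase. The geometry method gives a reaction energy that comes to -58.2 kcal/mol in electronic energy between the minima at the two ends of the path at B3LYP-D3(BJ)/def2-SVP in the gas phase. For the overall balance, the blind forecast of -47.0 kcal/mol for the reaction energy in electronic energy between the separate, relaxed molecules of the two sides at ωB97M-V/def2-TZVP//B3LYP-D3(BJ)/def2-SVP in the gas phase came out 20.9 kcal/mol too high.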